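Student: What happens to this ester with a cyano group on oxygen, and how high is the barrier of this step?

Tutor: Look at what sits on the reacting atoms in `CCOC(=O)/[CH:1]=[CH:5]/[CH2:9][O:2][C:7]#[N:3]>>CCOC(=O)[C@H:1]([CH:5]=[CH2:9])[N:3]=[C:7]=[O:2]`. C1 carries the ethyl ester group and one hydrogen, and a double bond joins it to C5. C5 carries one hydrogen and a single bond to C9. C9 is a methylene carbon, and it bears O2. O2 bears C7, the carbon of the cyano group, which is triply bonded to N3. So the chain from C1 to N3 runs through C5, C9, O2 and C7, six atoms in all, with a multiple bond at either end and the single bond O2-C9 in the middle.

Now read the right-hand side. Nothing is added or removed, and the two sides are isomers. N3 stands on C1, and O2 is gone from C9. C7 stands between N3 and O2, with a double bond to each, so the far end of the chain has become an isocyanate group. C5 and C9 now make up a vinyl group. C1 bears four different groups: the hydrogen, the ester group, the isocyanate group through N3, and the vinyl group. The ester group and the isocyanate group therefore share one carbon. As drawn, the ester group takes part in none of the bond changes.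

The drawing thus fixes what the step has to do. The two ends of the chain join in one new bond, N3-C1, and O2-C9 breaks. The other four bonds along the chain change order. At the transition state the reacting atoms form a ring of six atoms, with the ester carbonyl group s-cis to the reacting C1-C5 double bond.

Each number in a solvent rests on single points at the gas-phase geometries, in electronic energy at B3LYP-D3(BJ)/def2-SVP, and is set against the gas phase; the barrier is counted from the minimum at the reactant end of the path; up to 0.5 kcal/mol counts as about the same. The calculation finds for this step a barrier of 15.4 kcal/mol in the gas phase. For acetonitrile, the conductor-like model raises the barrier by 0.2 kcal/mol; SMD lowers it by 0.3 kcal/mol: both count as about the same as in the gas phase. For toluene, the conductor-like model raises the barrier by 0.2 kcal/mol; SMD lowers it by 0.1 kcal/mol: both count as about the same as in the gas phase. Between the two solvents in the conductor-like model the barrier differs by 0.0 kcal/mol, which counts as about the same. By charge is meant the IAO charge. The labelled atoms are C1, C5 and C9 of the three-carbon unit, then O2, then C7 and N3 of the cyano group; at them N3-C1 forms, O2-C9 breaks, C7-O2 rises to a double bond, C9-C5 rises to a double bond, N3-C7 drops from a triple to a double bond, and C5-C1 drops to a single bond. Signs aside, the labelled atoms bear 0.23 e more charge at the transition state than at the reactant end of the path. Of every 100 steps computed alike whose labelled atoms bear over 0.10 e more charge, signs aside, at the transition state, acetonitrile in the conductor-like model lowers the barrier in 64, leaves it about the same in 20 and raises it in 16: this step is one of the 20 with about the same barrier; in SMD acetonitrile leaves this step's barrier about the same.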